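`C[C:2](=[O:4])[C:10](c1ncco1)=[C:6]=[O:7].C[CH:9]=[O:5]>>C[C:2]1=[C:10](c2ncco2)[C:6](=[O:7])[O:5][C@H:9](C)[O:4]1`

`C[C:2](=[O:4])[C:10](c1ncco1)=[C:6]=[O:7].[CH2:9]=[O:5]>>C[C:2]1=[C:10](c2ncco2)[C:6](=[O:7])[O:5][CH2:9][O:4]1`

The two reactions shown share their class: either one, taken from left to right as drawn, is a [4+2] cycloaddition of an alpha-oxoketene with a carbonyl compound to a 1,3-dioxin-4-one.

The one thing that differs between the two drawings is the group on C9: a methyl group in the methyl member, a hydrogen in the hydrogen member. Left-hand side of both: the same alpha-oxoketene, with a ketone at C2, double-bonded to O4, and a ketene unit running C10, C6, O7. C10 links C2 to C6 and carries the oxazole ring. Beside it stands the carbonyl partner with its C9-O5 double bond, acetaldehyde in the methyl member and formaldehyde in the hydrogen member. The right-hand side is one molecule with a new six-membered ring. Bonds present on the right and absent on the left: O4-C9 forms and C6-O5 forms. Then the double bonds of the left: O4-C2 drops to a single bond, C10-C6 drops to a single bond, and C9-O5 drops to a single bond, while C2-C10 rises to a double bond. The changed group sits directly on an atom whose bonds change. On the left that atom is the carbonyl carbon C9; on the right the same C9 is the ring carbon between O4 and O5.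

For both members the reaction energy is taken between the separate, relaxed molecules of the two sides, right-hand side less left-hand side; lower means further towards the negative; at 1.0 kcal/mol or less apart, two reaction energies are too close to call; only the medium changes; the reaction energies stay electronic and at B3LYP-D3(BJ)/def2-SVP; structures are not part of the comparison: reactants and products are the gas-phase ones in both media.

In the gas phase the reaction energy of the methyl member is -34.6 kcal/mol and that of the hydrogen member -36.9 kcal/mol, so that the hydrogen member lies 2.3 kcal/mol lower.

Taken in a conductor-like polarizable continuum model of toluene, the reaction energy is -34.3 kcal/mol in the methyl member's case and -37.0 kcal/mol in the hydrogen member's; the two differ by 2.7 kcal/mol, with the hydrogen member the lower.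

On paper, the hydrogen member's reaction forwards and the methyl member's backwards add up to an exchange, whose energy is the hydrogen member's reaction energy less the methyl member's.

Between the gas phase and the conductor-like model of toluene the shifts in reaction energy are +0.3 kcal/mol for the methyl member, -0.1 kcal/mol for the hydrogen member: the difference goes from -2.3 kcal/mol to -2.7 kcal/mol, a change of 0.4 kcal/mol.

For 824 pairs from 468 reactions of the class, the median sizes are 0.9 kcal/mol for the shift of a reaction energy and 0.3 kcal/mol for the change of a difference; in eight pairs out of ten the change stays at 0.6 kcal/mol or less; for the 551 pairs that can be ranked in the gas phase, the ranking in the conductor-like model of toluene is the same in 524, reversed in none and too close to call in 27; this pair was itself counted.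

In the case of one more pair from this class, take the difference as it stands in the gas phase and use that value in the conductor-like model of toluene: eight pairs out of ten stay within 0.6 kcal/mol; of the 551 ranked pairs the ranking survives in 524; one reaction energy alone shifts by 0.9 kcal/mol in the median, at least double the 0.3 kcal/mol of a difference; the 0.6 kcal/mol reflects how the differences scatter, not how accurate the continuum model is.

This pair's own difference changes by 0.4 kcal/mol between the two settings, within the rule's 0.6 kcal/mol; in the gas phase as in the conductor-like model of toluene, the lower reaction energy belongs to the hydrogen member.

How often such an estimate holds was counted on some computed cases of the class; for further cases it may hold less often.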